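Let us start with what the drawing shows. In `C=C(O)/[CH:3]=[CH:7]/[C:2](=[O:9])[NH2:5]` the carbonyl carbon C2 carries the oxygen O9 and the amino nitrogen N5, and it is joined to C7. C7 is double-bonded to C3, and C3 bears the enol fragment, a carbon with a hydroxyl group and a terminal methylene end. Nothing in that enol fragment changes between the two drawings.

Now the product, `C=C(O)[CH:3]([CH:7]=[C:2]=[O:9])[NH2:5]`. The nitrogen has moved: C2-N5 breaks and N5-C3 forms. Along the carbon chain, C7-C3 drops to a single bond, and C2-C7 rises to a double bond, so that C2 ends up doubly bonded on both sides, to C7 and to O9. The amino group travels from one end of the three-carbon unit to the other. At the saddle point the reacting atoms N5, C2, C7 and C3 form a ring of four atoms.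

What do we want to know about it? How high is the barrier for such a shift, and how much does that number move when we keep the geometries and change the level? A word on conventions before any energy goes on the board: barriers are counted from the minimum at the reactant end of the path; unless something else is named they are given in electronic energy, in the gas phase, at B3LYP-D3(BJ)/def2-SVP.

We begin with the geometry's own level, where the calculation finds a barrier in electronic energy above the minimum at the reactant end of the path at B3LYP-D3(BJ)/def2-SVP in the gas phase that comes to 57.2 kcal/mol. For the other side of the path we write down a 24.4 kcal/mol reaction energy in electronic energy between the minima at the two ends of the path at B3LYP-D3(BJ)/def2-SVP in the gas phase.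

What does the dispersion term contribute? Leaving it out, we get a barrier in electronic energy above the minimum at the reactant end of the path at B3LYP/def2-SVP//B3LYP-D3(BJ)/def2-SVP in the gas phase that comes to 57.9 kcal/mol. As for the difference, at B3LYP-D3(BJ)/def2-SVP, in electronic energy, the D3(BJ) dispersion term moves the barrier, counted from the minimum at the reactant end of the path, by 0.7 kcal/mol, which counts as about the same.

Two single-point levels remain for the board. We note a barrier in electronic energy above the minimum at the reactant end of the path at M06-2X/def2-TZVP//B3LYP-D3(BJ)/def2-SVP in the gas phase that comes to 59.7 kcal/mol. In comparison, set against B3LYP-D3(BJ)/def2-SVP, M06-2X/def2-TZVP//B3LYP-D3(BJ)/def2-SVP raises the barrier, counted from the minimum at the reactant end of the path, by 2.5 kcal/mol, both in electronic energy in the gas phase. Its companion number is a 21.0 kcal/mol reaction energy in electronic energy between the minima at the two ends of the path at M06-2X/def2-TZVP//B3LYP-D3(BJ)/def2-SVP in the gas phase.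

Then we write a barrier in electronic energy above the minimum at the reactant end of the path at ωB97M-V/def2-TZVP//B3LYP-D3(BJ)/def2-SVP in the gas phase that comes to 58.2 kcal/mol, and beside it a 21.1 kcal/mol reaction energy in electronic energy between the minima at the two ends of the path at ωB97M-V/def2-TZVP//B3LYP-D3(BJ)/def2-SVP in the gas phase. For the barrier, set against B3LYP-D3(BJ)/def2-SVP, ωB97M-V/def2-TZVP//B3LYP-D3(BJ)/def2-SVP moves the barrier, counted from the minimum at the reactant end of the path, by 1.0 kcal/mol, which counts as about the same, both in electronic energy in the gas phase.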